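Groups first, reading off the drawing: `C[C@H](N)C(=O)N(C)[CH:7][C@H]1O[C@@H](n2ccc(=O)[nH]c2=O)[C@H](O)[C@@H]1O.N#C[CH:3]=[CH2:6]>>C[C@H](N)C(=O)N(C)[C@H:7]([C@H]1O[C@@H](n2ccc(=O)[nH]c2=O)[C@H](O)[C@@H]1O)[CH2:6][CH:3]C#N`. C7 in the substrate is the radical carbon: it holds one hydrogen, the amide nitrogen (which also bears a methyl group) and a carbon of the sugar ring. That ring carbon is bonded to the ring oxygen. In the acrylonitrile, C6 is the bare methylene end of the double bond, and C3 holds one hydrogen and the cyano group. Now the bonds. C7-C6 forms. C6-C3 falls to a single bond. In the product C7 carries a new methylene, C6, and the radical centre is C3, right beside the cyano group. The change drawn is an addition of a carbon radical to an alkene with an acceptor group. Things to settle, then: how long is C7-C6 at the transition state? Has C6-C3 moved much from its alkene length there, or is it nearer the single bond of the product? What is the barrier, and where does the step finish in energy? The computed structure shows a C7-C6 length of 2.25 Å at the transition state, alongside C6-C3 measuring 1.36 Å at the saddle. For the alkene bond, the comparison is C6-C3 measuring 1.33 Å at the path's start. On the other side of the step sit C7-C6 measuring 1.54 Å at the path's end and C6-C3 measuring 1.49 Å at the path's end. Now the energy. For the numbers here, gas-phase electronic energy is meant, counted from the complex of both partners. A neural network potential named OrbMol v2 provided energies and structures. Over this step the calculation gives a barrier that comes to 15.0 kcal/mol. The step closes with a -13.6 kcal/mol reaction energy from the first minimum to the last. A single conformer and arrangement of the partners was followed, and a lower one may exist. The potential aims to copy ωB97M-V/def2-TZVPD.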